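The step is drawn as `C=[C:9]=[O:3].CC(C)[C:4](C)=[C:5]=O>>C=[C:9]1[O:3][C:5](=O)[C@@:4]1(C)C(C)C`. In `C=[C:9]=[O:3]`, the central carbon C9 carries a methylene end and a double bond to O3. In `C[C:4](=[C:5]=O)C(C)C`, the terminal carbon C4 carries a methyl group, an isopropyl group and a double bond to C5, and C5 is double-bonded to its own oxygen. As drawn, from left to right, this step is a [2+2] cycloaddition of two ketenes to a 4-alkylidene beta-lactone (the diketene type). The product `C=[C:9]1[O:3][C:5](=O)[C@@:4]1(C)C(C)C` contains a four-membered ring of C4, C5, O3 and C9. Two new bonds appear on the product side. C4-C9 forms between the substituted carbon of one ketene and the central carbon of the other, and C5-O3 forms between the central carbon of the substituted ketene and the oxygen of the unsubstituted one. C4-C5 drops to a single bond, and C9-O3 drops to a single bond. C5 is the carbonyl carbon of the lactone, with its oxygen outside the ring, and C9 carries the methylene end outside the ring as the alkylidene group. C4 bears four different groups: C5, C9, the methyl group and the isopropyl group. The product is drawn as one enantiomer, with the configuration at C4 defined. Reaction energies are differences between the separate, relaxed molecules of the two sides; the geometries come from B3LYP-D3(BJ)/def2-SVP and stay the same at both levels; all energies are electronic energies in the gas phase. For this step the calculation gives a reaction energy of -29.4 kcal/mol at M06-2X/def2-TZVP and of -31.5 kcal/mol at ωB97M-V/def2-TZVP: a shift of -2.1 kcal/mol. Within the class, over 134 counted steps, the median shift is -1.9 kcal/mol, with eight of ten between -2.5 kcal/mol and -1.3 kcal/mol; this step, one of those counted, lies inside that span. With a further step of this class in hand, take 1.9 kcal/mol off the value at M06-2X/def2-TZVP, and the result estimates that step's reaction energy at ωB97M-V/def2-TZVP, allowing 0.6 kcal/mol (how far that span reaches from its median); it is the shift's spread that the margin measures: how near either level comes to the true value is another matter. This step by the rule: -29.4 kcal/mol less 1.9 kcal/mol comes to -31.3 kcal/mol, where ωB97M-V/def2-TZVP gives -31.5 kcal/mol, 0.2 kcal/mol away, inside the margin.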